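A: Here is the reaction as drawn: `O=[c:7]1[o:6][n:4][c:1](-[c:2]2ccccc2OC(F)(F)F)[o:3]1>>O=[C:7]=[O:6].FC(F)(F)Oc1cccc[c:2]1[N:4]=[C:1]=[O:3]`. The forecaster thought the five-membered ring would come apart in a single event into carbon dioxide and the aryl isocyanate.

B: What exactly is in that ring?

A: Five atoms: C7, O6, N4, C1 and O3. C7 carries the carbonyl oxygen outside the ring. C1 carries the aryl ring through C2, and the trifluoromethoxy group stands ortho to C2 on that aryl ring. As drawn, from left to right, this step is a loss of carbon dioxide from a dioxazolone to an isocyanate (the Lossen type).

B: Which bonds have to change as drawn?

A: C2-N4 forms. C2-C1, N4-O6 and C7-O3 break. C1 ends up bonded to N4 and O3 alone, and C7 leaves with O6 and its carbonyl oxygen.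

B: How did the forecaster read the move of the aryl group?

A: It reasoned that the aryl shift would happen as N4-O6 cleaved. It thought the migrating carbon would relieve the electron deficiency developing at nitrogen.

B: And the height of the barrier?

A: The forecaster reasoned that N4-O6 would have to stretch before the aryl group could begin to bridge. The forecaster expected the trifluoromethoxy group to leave the aryl ring less electron density to donate toward nitrogen. That should raise the barrier relative to an unsubstituted phenyl group.

B: And the saddle point itself?

A: The forecaster expected N4-O6 to be strongly stretched there. It thought that C2 would be only partly detached from C1, since the migration should complete beyond the saddle point. The forecaster judged that the transition state would sit midway along the path, with bond breaking advanced and C2-N4 only begun.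

B: On to the calculation. What convention do its energies follow?

A: One sentence covers it: unless something else is named, an energy here is an electronic energy at ωB97X-D/def2-SVP on geometries from B3LYP-D3(BJ)/def2-SVP in the gas phase, and a barrier is counted from the minimum at the reactant end of the path.

B: Does a continuum medium move anything?

A: Going from the gas phase to the SMD (solvation model based on density) continuum model of acetonitrile at B3LYP-D3(BJ)/def2-SVP, in electronic energy, moves the barrier, counted from the reactant at its lowest located minimum, by 0.3 kcal/mol, which counts as about the same. For the other solvent, going from the gas phase to the SMD (solvation model based on density) continuum model of toluene at B3LYP-D3(BJ)/def2-SVP, in electronic energy, moves the barrier, counted from the reactant at its lowest located minimum, by 0.0 kcal/mol, which counts as about the same.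

B: How high is the barrier across the methods?

A: The barrier in electronic energy above the minimum at the reactant end of the path in the gas phase, always with the saddle point and the minima on both sides as optimised at B3LYP-D3(BJ)/def2-SVP, comes to 40.1 kcal/mol at B3LYP-D3(BJ)/def2-SVP, 35.3 kcal/mol at B3LYP-D3(BJ)/def2-TZVP, 45.1 kcal/mol at M06-2X/6-311+G(d,p), 43.3 kcal/mol at ωB97X-D/def2-TZVP and 47.2 kcal/mol at ωB97X-D/def2-SVP. The blind forecast of 32.0 kcal/mol for the barrier in electronic energy above the minimum at the reactant end of the path at ωB97X-D/def2-SVP//B3LYP-D3(BJ)/def2-SVP in the gas phase lies 15.2 kcal/mol under the calculated value.

B: What lies at the far end of the path?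

A: The step comes with a reaction energy in electronic energy between the minima at the two ends of the path at ωB97X-D/def2-SVP//B3LYP-D3(BJ)/def2-SVP in the gas phase that comes to -47.2 kcal/mol.

B: Now the lengths. Begin with the bond that ties the aryl ring to C1.

A: The optimised structures give a C2-C1 distance of 1.46 Å at the reactant end of the path and a C2-C1 distance of 1.53 Å at the transition state. The forecast of 1.62 Å for C2-C1 is 0.09 Å longer than the calculated value and counts as a hit.

B: And the ring bond between nitrogen and oxygen?

A: Here the path passes through an N4-O6 distance of 1.40 Å at the reactant end of the path and an N4-O6 distance of 1.92 Å at the transition state. The forecast of 1.85 Å for N4-O6 is 0.07 Å shorter than the calculated value and counts as a hit.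

B: The remaining two bonds?

A: The ring bond to the carbonyl carbon shows a C7-O3 distance of 1.38 Å at the reactant end of the path and a C7-O3 distance of 2.10 Å at the transition state. The new bond shows a C2-N4 distance of 2.13 Å and a C2-N4 distance of 1.38 Å at the product end of the path.

B: What do the bond orders add?

A: Bond orders are Wiberg bond orders in the IAO basis and charges are IAO charges, at B3LYP-D3(BJ)/def2-SVP. The bond order of C2-C1 at the transition state, 0.85, is larger than that of N4-O6, 0.36, and the bond order of N4-O6 at the transition state, 0.36, is larger than that of C7-O3, 0.21. The new bond carries a bond order of 0.18 for C2-N4 at the transition state. Beside it come a bond order of 1.50 for C1-O3 and a bond order of 1.66 for O6-C7.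

B: Where does the charge sit on the two oxygens of the breaking ring bonds?

A: O3 shows a charge of -0.29 e on O3 at the reactant end of the path and a charge of -0.46 e on O3 at the transition state. O6 shows a charge of -0.21 e on O6 at the reactant end of the path and a charge of -0.30 e on O6 at the transition state.

B: In what sequence do the bonds move, and how far has each come?

A: The path runs in one stage. Along the path N4-O6 changes before C2-C1, and along the path C7-O3 changes before C2-N4. C2-N4 stands at 16% of its change in bond order at the transition state, and C2-C1 stands at 20% of its change in bond order. N4-O6 stands at 64% of its change in bond order, and C7-O3 stands at 78% of its change in bond order. The four forming and breaking bonds have made 45% of their change in bond order on average.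

B: And the look of the saddle point as a whole?

A: The blind forecast that the transition state would be central holds: this is a central transition state.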